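`Br[C:3](=[CH2:8])[CH:7]=[O:1].CCO[CH:6]=[CH2:9]`

The bromine stands on C3 of `[CH2:8]=[C:3](Br)[CH:7]=[O:1]`, the carbon between the methylene end C8 and the aldehyde carbon C7, and O1 is the aldehyde oxygen. In `[CH2:9]=[CH:6]OCC` the ethoxy group stands on C6, and the other alkene carbon, C9, is a methylene end. The atoms C8, C3, C7 and O1 make up a four-atom chain with two double bonds, and C6 and C9 make up the two-atom partner, so a ring can close across the two ends of the chain. The fork lies in which end meets which. On paths 1 and 2, C8-C9 and O1-C6 form, giving `CCO[C@H:6]1[CH2:9][CH2:8][C:3](Br)=[CH:7][O:1]1`; on paths 3 and 4, C8-C6 and O1-C9 form, giving `CCO[C@H:6]1[CH2:9][O:1][CH:7]=[C:3](Br)[CH2:8]1`. On all four paths C3-C7 rises to a double bond, while C8-C3, C7-O1 and C6-C9 each drop to a single bond. The reacting atoms form a ring of six atoms at each transition state. Paths 1 and 2 share their bonds and differ by name, path 1 being endo and path 2 exo; paths 3 and 4 share theirs in the same way, path 3 being endo and path 4 exo.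

The forecaster reasoned that the bromine and the carbonyl group would draw density out of the aldehyde partner and that the ethoxy group would push density into the other. It reasoned that C9 would hold the donated density and that C6 would be the positive end. The forecaster argued that paths 1 and 2 would join the matched ends and that the ethoxy oxygen would support the positive charge on C6. The forecaster expected that paths 3 and 4 would fight the polarization of both partners and would lie above both matched paths. The forecaster thought that endo would lie below exo within each pair. The forecaster judged that the barriers would rise in the order path 1, path 2, path 3 and path 4.

Energies are given in electronic energy at ωB97M-V/def2-TZVP//B3LYP-D3(BJ)/def2-SVP in the gas phase, unless something else is named, and a barrier is counted from the separated molecules. The blind forecast that the barriers would rise in the order path 1, path 2, path 3 and path 4 holds: in rising order of the barrier in electronic energy above the separated molecules at ωB97M-V/def2-TZVP//B3LYP-D3(BJ)/def2-SVP in the gas phase: path 1, 15.0 kcal/mol; path 2, 16.1 kcal/mol; path 3, 28.8 kcal/mol; path 4, 31.9 kcal/mol.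

The two pairs can now be read apart. Within the pair that forms C8-C9, the barrier in electronic energy above the separated molecules at ωB97M-V/def2-TZVP//B3LYP-D3(BJ)/def2-SVP in the gas phase of path 2 lies 1.1 kcal/mol above that of path 1, and path 1 is favoured over path 2, of the paths computed. Across the two pairings of ends, the barrier in electronic energy above the separated molecules at ωB97M-V/def2-TZVP//B3LYP-D3(BJ)/def2-SVP in the gas phase of path 3 lies 13.8 kcal/mol above that of path 1. Setting path 4 beside path 1, the barrier in electronic energy above the separated molecules at ωB97M-V/def2-TZVP//B3LYP-D3(BJ)/def2-SVP in the gas phase of path 4 lies 16.9 kcal/mol above that of path 1. The series spans a range of 16.9 kcal/mol between the lowest and the highest value of the barrier in electronic energy above the separated molecules at ωB97M-V/def2-TZVP//B3LYP-D3(BJ)/def2-SVP in the gas phase in the series. The same four paths have barriers at the level of the geometry as well. Path 1 has a 7.4 kcal/mol barrier in electronic energy above the separated molecules at B3LYP-D3(BJ)/def2-SVP in the gas phase on path 1. Path 2 has an 8.1 kcal/mol barrier in electronic energy above the separated molecules at B3LYP-D3(BJ)/def2-SVP in the gas phase on path 2. Path 3 has a 21.3 kcal/mol barrier in electronic energy above the separated molecules at B3LYP-D3(BJ)/def2-SVP in the gas phase on path 3. Path 4 has a 24.3 kcal/mol barrier in electronic energy above the separated molecules at B3LYP-D3(BJ)/def2-SVP in the gas phase on path 4.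

Next come the transition states themselves. The bond orders are of Wiberg's kind, in the IAO basis and the charges are IAO charges, at B3LYP-D3(BJ)/def2-SVP. On paths 1 and 2, the transition state of path 1 is early, and the transition state of path 2 is early. On average the two forming bonds stand at 32% of their change in bond order at the transition state of path 1, and on average the two forming bonds stand at 32% of their change in bond order at the transition state of path 2. Of the two new bonds on these paths, at the transition state of path 1, O1-C6 is less advanced than C8-C9, and at the transition state of path 2, O1-C6 is less advanced than C8-C9. Turning to paths 3 and 4, the transition state of path 3 is central, and the transition state of path 4 is central. On average the two forming bonds stand at 42% of their change in bond order at the transition state of path 3, and on average the two forming bonds stand at 45% of their change in bond order at the transition state of path 4. How evenly do the two bonds form across the series? In rising order of the synchronicity at the transition state: path 1, 0.40; path 2, 0.46; path 4, 0.88, and path 3, 0.91, about the same.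

Charges on the reacting carbons come next. Path 1 has C8 with a charge of -0.20 e at the transition state of path 1, C9 with a charge of -0.31 e and C6 with a charge of 0.15 e. Path 2 has C8 with a charge of -0.19 e at the transition state of path 2, C9 with a charge of -0.32 e and C6 with a charge of 0.16 e. Path 3 has C8 with a charge of -0.25 e at the transition state of path 3, C6 with a charge of 0.06 e and C9 with a charge of -0.18 e. Path 4 has C8 with a charge of -0.22 e at the transition state of path 4, C6 with a charge of 0.06 e and C9 with a charge of -0.20 e. For the oxygen, in rising order of the charge on O1 at the transition state: path 1, -0.50 e, and path 2, -0.49 e, about the same; path 4, -0.41 e, and path 3, -0.40 e, about the same. Does the charge on O1 go along with the barrier here?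

Among the four paths, in every pair that differs in both, the lower barrier in electronic energy above the separated molecules at ωB97M-V/def2-TZVP//B3LYP-D3(BJ)/def2-SVP in the gas phase goes with the more negative charge on O1 at the transition state; in two further pairs the barrier differs though that charge does not.

Now the reaction energies. In rising order of the reaction energy in electronic energy between the separate, relaxed molecules of the two sides at ωB97M-V/def2-TZVP//B3LYP-D3(BJ)/def2-SVP in the gas phase: path 1, -35.4 kcal/mol, and path 2, -35.4 kcal/mol, about the same; path 3, -27.7 kcal/mol, and path 4, -27.7 kcal/mol, about the same. Does the reaction energy go along with the barrier here?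

Among the four paths, in every pair that differs in both, the lower barrier in electronic energy above the separated molecules at ωB97M-V/def2-TZVP//B3LYP-D3(BJ)/def2-SVP in the gas phase goes with the lower reaction energy between the separate, relaxed molecules of the two sides; in two further pairs the barrier differs though the reaction energy does not.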